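In this case the forecaster had the drawn structures, the bonds that change, the level of theory, the medium and the question, and it had no number from the calculation. No energy, length or charge was available to it. The reaction as drawn is `COC(=O)[N-:7][N+:4](C)=[CH2:8].COCC[C:1]#[CH:6]>>COCC[C:1]1=[CH:6][CH2:8][N:4](C)[N:7]1C(=O)OC`. As drawn, from left to right, this step is a 1,3-dipolar cycloaddition of an azomethine imine to an alkyne. Partner A is `[CH2:8]=[N+:4](C)[N-:7]C(=O)OC`, which bears N4, N7 and C8, and partner B is `[CH:6]#[C:1]CCOC`, which bears C1 and C6.

Much can be read from the drawing alone. In partner A, N4 carries a methyl group and a formal positive charge and is joined by a double bond to the methylene end C8. N7 carries a formal negative charge and the ester group. Partner B is a terminal alkyne: C6 bears the hydrogen, and C1 bears a two-carbon chain ending in a methoxy group. In the drawn product C8-C6 and N7-C1 are new bonds, C8-N4 drops to a single bond and C6-C1 drops to a double bond. The product as drawn holds a five-membered ring with two neighbouring nitrogen atoms and one ring double bond.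

From there the forecaster had to argue without numbers. The forecaster reasoned that the ester group on N7 would spread the negative charge into its carbonyl. It reasoned that this stabilization would lower the ground state of partner A and raise the barrier. The forecaster thought that an alkyne bearing only an alkyl chain with an ether at its end would leave partner A to supply most of the driving interaction. It concluded that the barrier would stand above that of a more reactive dipole with an activated partner.

The forecaster turned next to the geometry of the saddle point. It expected C8-C6 to be the shorter contact because that bond would join the terminal carbon to the softer carbon end of the dipole. It expected N7-C1 to be the longer contact since that bond would have to close at the substituted C1 while N7 gave up its delocalization. The forecaster reasoned that two new sigma bonds would make the step strongly exothermic and that the transition state should therefore lie early.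

The calculation can now be taken up one item at a time. What follows is enthalpy at M06-2X/def2-TZVP on geometries from B3LYP-D3(BJ)/def2-SVP in the gas phase, with each barrier counted from the separated molecules, wherever nothing else is named. Between the two ends of the step stands a -59.5 kcal/mol reaction energy in enthalpy between the separate, relaxed molecules of the two sides at M06-2X/def2-TZVP//B3LYP-D3(BJ)/def2-SVP in the gas phase. The orbitals of the separated molecules give a view of the partners before they meet. Partner A has the HOMO of partner A at -6.1 eV at B3LYP-D3(BJ)/def2-SVP and the LUMO of partner A at -1.7 eV at B3LYP-D3(BJ)/def2-SVP. Partner B has the HOMO of partner B at -7.0 eV at B3LYP-D3(BJ)/def2-SVP and the LUMO of partner B at 1.0 eV at B3LYP-D3(BJ)/def2-SVP. The gap from the HOMO of partner A to the LUMO of partner B at B3LYP-D3(BJ)/def2-SVP, 7.1 eV, is larger than the gap from the HOMO of partner B to the LUMO of partner A at B3LYP-D3(BJ)/def2-SVP, 5.3 eV.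

The electronic energy at the saddle point can be divided into what each partner pays to deform and what the deformed pair gains from each other. The 12.8 kcal/mol of electronic energy to distort partner A, the 8.8 kcal/mol of electronic energy to distort partner B and the electronic interaction energy of -19.5 kcal/mol between them add up to the barrier of 2.1 kcal/mol in electronic energy above the separated molecules at B3LYP-D3(BJ)/def2-SVP in the gas phase. The enthalpy gives a barrier of 9.9 kcal/mol in enthalpy above the separated molecules at M06-2X/def2-TZVP//B3LYP-D3(BJ)/def2-SVP in the gas phase. The blind forecast of 18.0 kcal/mol for the barrier in enthalpy above the separated molecules at M06-2X/def2-TZVP//B3LYP-D3(BJ)/def2-SVP in the gas phase turned out 8.1 kcal/mol too high.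

The geometry of the saddle point comes next. The carbon-carbon contact appears as a C8-C6 distance of 2.24 Å at the transition state. The forecast of 2.20 Å for C8-C6 turned out 0.04 Å too short, which counts as a hit. The carbon-nitrogen contact appears as an N7-C1 distance of 2.41 Å. The forecast of 2.55 Å for N7-C1 turned out 0.14 Å too long, which counts as a hit. The path ends with a C8-C6 distance of 1.51 Å at the product end of the path and an N7-C1 distance of 1.42 Å.

Lengths alone leave open how the electrons are shared at that point. By bond order is meant the Wiberg bond order in the IAO basis, by charge the IAO charge, at B3LYP-D3(BJ)/def2-SVP. The path has a single stage, and the saddle point on it carries a single imaginary frequency of 337i cm-1. Of the stretching of the two forming bonds in the imaginary mode, C8-C6 makes up 79%. Along the path C8-C6 changes before N7-C1. The two partners hold a net charge of -0.02 e on partner A at the transition state and a net charge of 0.02 e on partner B at the transition state. The forming bonds show C8-C6 with a bond order of 0.30 at the transition state and N7-C1 with a bond order of 0.19. The bonds present in the reactants show C8-N4 with a bond order of 1.44 and C6-C1 with a bond order of 2.55. C8-C6 has covered 29% of the way to its product bond order, and N7-C1 has covered 18% of the way to its product bond order. The two forming bonds have made 24% of their change in bond order on average. The blind forecast that the transition state would be early holds: this is an early transition state.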